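Let us start with what the forecaster could see, and what not. It had the two drawn structures, the list of bonds that change, the level and the medium. It had no number from any calculation. On the board the reactant is `N[C:7](CO[CH2:5]O)=[O:4]` and the product is `N[C:7]1([OH:4])CO[CH:5]1O`. C5 carries a hydroxyl group, the ether oxygen and H5. C7 is the carbonyl carbon, with the amino group on one side and the methylene group on the other. In the product the former H5 sits on O4. The bond C5-C7 forms, so a ring closes, and as drawn that ring has four members: C7, the methylene carbon, the ether oxygen and C5. The bond O4-H5 forms, C5-H5 breaks, and C7-O4 drops to a single bond.

Now the reasoning from the structures alone. The forecaster reasoned that H5 would be hydride-like, since its carbon bears two oxygens. It thought that O4 would be a reluctant acceptor for such a hydrogen. The forecaster argued that C7 would be deactivated by the amino group next to it, yet that C7 would have to take up the new bond from C5 in the same step. From this poor pairing of partners, and from a product that it judged to be costly, the forecaster expected a high barrier. The forecaster inferred that the transition state should look like the product. It pictured the new carbon-carbon bond as already drawn in toward its final length, and it expected the bond from C5 to H5 to be stretched with the hydrogen partway across to O4. Its guess for the position was late.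

We turn to the optimised saddle point, where the reacting atoms C5, H5, O4 and C7 form a ring of four. We take the closing bond, and the geometry has C5-C7 measuring 2.45 Å at the transition state. On that distance, the forecast of 1.95 Å for C5-C7 is 0.50 Å shorter than the calculated value. Next we look at the bond that gives up the hydrogen, which starts as C5-H5 measuring 1.10 Å at the reactant end of the path. At the top of the path we find C5-H5 measuring 1.85 Å at the transition state. The forecast of 1.40 Å for C5-H5 is 0.45 Å shorter than the calculated value. The receiving oxygen is our third contact, and the same structure shows O4-H5 measuring 1.03 Å.

What moves at the saddle point? The vibrational analysis yields a single imaginary frequency of 818i cm-1, and of the stretching of the three forming and breaking bonds in the imaginary mode, C5-H5 makes up 79%.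

How high does all this lie? A word on conventions before we write an energy on the board: energies are given in electronic energy at ωB97M-V/def2-TZVP//B3LYP-D3(BJ)/def2-SVP in the gas phase, unless something else is named, and a barrier is counted from the minimum at the reactant end of the path. The climb comes out as an 81.4 kcal/mol barrier in electronic energy above the minimum at the reactant end of the path at ωB97M-V/def2-TZVP//B3LYP-D3(BJ)/def2-SVP in the gas phase. For the height, then, the blind forecast of 58.0 kcal/mol for the barrier in electronic energy above the minimum at the reactant end of the path at ωB97M-V/def2-TZVP//B3LYP-D3(BJ)/def2-SVP in the gas phase lies 23.4 kcal/mol under the calculated value.

What remains is where on the path this structure stands. For that we need bond orders, and the bond orders are of Wiberg's kind, in the IAO basis and the charges are IAO charges, at B3LYP-D3(BJ)/def2-SVP. Bond by bond, C5-C7 has covered 24% of the way to its product bond order at the transition state, while C5-H5 has covered 81% of the way to its product bond order. For the bond to oxygen, O4-H5 has covered 73% of the way to its product bond order. Over the set, on average the three forming and breaking bonds stand at 59% of their change in bond order. As to the position, the blind forecast that the transition state would be late does not hold: this is a central transition state.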